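`[H]/N=[C:8](/C)[O:5][C:4](N)=[CH2:9]`

Two bonds carry this rearrangement: C8-C9 forms and C8-O5 breaks. In the reactant `[H]/N=[C:8](/C)[O:5][C:4](N)=[CH2:9]` the imidoyl carbon C8 is bound to O5, and O5 is bound to C4, which bears an amino group and a double bond to the terminal methylene C9. In the product `[H]/N=[C:8](/C)[CH2:9][C:4](N)=[O:5]` C8 is attached to C9. As drawn, C4-O5 rises to a double bond and C4-C9 drops to a single bond, so that an amide carbonyl stands where the enol-type unit was. The carbon group thus passes from oxygen to carbon across C4, and at the saddle point the reacting atoms C8, O5, C4 and C9 form a ring of four atoms.

The case is of interest here as a test of how a computed barrier depends on the level at which it is evaluated. The saddle point and the minima on both sides were optimised once, and every other level enters as a single point on those structures. What does the dispersion term do to the barrier of this step? What does the change to the other level do to it? And how high is the barrier in each treatment? A convention is needed at this point: the level is B3LYP-D3(BJ)/def2-SVP in the gas phase and the energies are given in electronic energy, unless something else is named; a barrier is counted from the minimum at the reactant end of the path.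

On the dispersion term, at B3LYP-D3(BJ)/def2-SVP, in electronic energy, the D3(BJ) dispersion term moves the barrier, counted from the minimum at the reactant end of the path, by 0.5 kcal/mol, which counts as about the same. For the remaining level, going from B3LYP-D3(BJ)/def2-SVP to M06-2X/def2-TZVP//B3LYP-D3(BJ)/def2-SVP, in electronic energy in the gas phase, raises the barrier, counted from the minimum at the reactant end of the path, by 4.4 kcal/mol. These two statements concern this one saddle point and these levels alone, and they carry no judgement as to which value is to be trusted.

The barriers themselves can then be set side by side: with the saddle point and the minima on both sides kept as optimised at B3LYP-D3(BJ)/def2-SVP, the barrier in electronic energy above the minimum at the reactant end of the path in the gas phase comes to 44.3 kcal/mol at B3LYP-D3(BJ)/def2-SVP, 44.7 kcal/mol at B3LYP/def2-SVP and 48.6 kcal/mol at M06-2X/def2-TZVP.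

There remains the energy balance between the two ends of the path. The geometry's own level yields a reaction energy of -23.2 kcal/mol in electronic energy between the minima at the two ends of the path at B3LYP-D3(BJ)/def2-SVP in the gas phase. Leaving out the dispersion term, the calculation gives a reaction energy of -23.1 kcal/mol in electronic energy between the minima at the two ends of the path at B3LYP/def2-SVP//B3LYP-D3(BJ)/def2-SVP in the gas phase. The third treatment arrives at a reaction energy of -21.2 kcal/mol in electronic energy between the minima at the two ends of the path at M06-2X/def2-TZVP//B3LYP-D3(BJ)/def2-SVP in the gas phase.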